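Read from left to right, `COC[N:2]=[N+:1]=[N-:7].C[C:3](C)=[CH:9]C1CC1>>COC[N:2]1[N:1]=[N:7][C@H:9](C2CC2)[C:3]1(C)C` asks for two new bonds, N2-C3 and N7-C9. In the same step C3-C9 drops to a single bond, and N2-N1 drops to a single bond as well.

Which atoms meet which? N2 is the azide end that carries the methoxymethyl group, N7 is its other end, and N1 stands between them. C3 carries two methyl groups, while C9 carries one hydrogen and the cyclopropyl ring. So N2 meets the carbon with the two methyl groups, and N7 meets the carbon with the cyclopropyl ring. At the saddle point the reacting atoms form a ring of five atoms. As drawn, from left to right, this step is a 1,3-dipolar cycloaddition of an azide to an alkene.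

What does the climb to that saddle point cost, and which figure earns the name of barrier? How far does the figure move when the structures stay fixed and the method for the energy changes? Does a surrounding continuum move it too?

Any answer has to name its convention. Unless the sentence names something else, read every energy as electronic energy at ωB97M-V/def2-TZVP on geometries from B3LYP-D3(BJ)/def2-SVP in the gas phase and every barrier as measured from the separated molecules. The calculation gives the step a 21.4 kcal/mol barrier above the separated molecules, in electronic energy at ωB97M-V/def2-TZVP//B3LYP-D3(BJ)/def2-SVP in the gas phase.

Is that the one correct figure for this saddle point? The geometry can be kept while the energy is worked out in other ways. One set of structures, the saddle point and the minima on both sides as optimised at B3LYP-D3(BJ)/def2-SVP, gives a barrier in electronic energy above the separated molecules in the gas phase of 14.4 kcal/mol at B3LYP-D3(BJ)/def2-SVP, 23.3 kcal/mol at B3LYP/6-31G(d), 19.3 kcal/mol at B3LYP-D3(BJ)/def2-TZVP, 18.6 kcal/mol at ωB97X-D/def2-SVP and 21.4 kcal/mol at ωB97M-V/def2-TZVP.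

How large is each shift against the level at which the structures were optimised? Taking the smallest basis of the list, going from B3LYP-D3(BJ)/def2-SVP to B3LYP/6-31G(d)//B3LYP-D3(BJ)/def2-SVP, in electronic energy in the gas phase, raises the barrier, counted from the separated molecules, by 8.9 kcal/mol (this shift includes the effect of dropping the dispersion correction). With the dispersion term kept and the basis enlarged, going from B3LYP-D3(BJ)/def2-SVP to B3LYP-D3(BJ)/def2-TZVP//B3LYP-D3(BJ)/def2-SVP, in electronic energy in the gas phase, raises the barrier, counted from the separated molecules, by 4.9 kcal/mol. With the basis kept and the functional exchanged, going from B3LYP-D3(BJ)/def2-SVP to ωB97X-D/def2-SVP//B3LYP-D3(BJ)/def2-SVP, in electronic energy in the gas phase, raises the barrier, counted from the separated molecules, by 4.2 kcal/mol.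

What remains is the surrounding medium, tried with two continuum models for each of two solvents. On the one side, at B3LYP-D3(BJ)/def2-SVP, in electronic energy, a conductor-like polarizable continuum model of acetonitrile in place of the gas phase raises the barrier, counted from the separated molecules, by 1.1 kcal/mol. Beside it, at B3LYP-D3(BJ)/def2-SVP, in electronic energy, the SMD (solvation model based on density) continuum model of acetonitrile in place of the gas phase moves the barrier, counted from the separated molecules, by 0.2 kcal/mol: the two values count as about the same. Turning to the second solvent, at B3LYP-D3(BJ)/def2-SVP, in electronic energy, a conductor-like polarizable continuum model of toluene in place of the gas phase moves the barrier, counted from the separated molecules, by 0.7 kcal/mol: the two values count as about the same. Beside that, at B3LYP-D3(BJ)/def2-SVP, in electronic energy, the SMD (solvation model based on density) continuum model of toluene in place of the gas phase moves the barrier, counted from the separated molecules, by 0.2 kcal/mol: the two values count as about the same.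

Where does the path end? It ends at the five-membered ring, with N2 bonded to C3 and N7 bonded to C9. The step carries a -23.3 kcal/mol reaction energy between the minima at the two ends of the path, in electronic energy at B3LYP-D3(BJ)/def2-SVP in the gas phase. The same step carries a -28.9 kcal/mol reaction energy between the minima at the two ends of the path, in electronic energy at ωB97M-V/def2-TZVP//B3LYP-D3(BJ)/def2-SVP in the gas phase.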